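Which number is "the barrier" of this step, when several different ones get quoted for the same saddle point?

Good question, and the place to begin is the drawing: `CC1(C)[C@@H](Cl)[C@H:2]2[CH:8]=[CH:6][C@@H:7]1[C:3](=O)[O:5]2>>O=[C:3]=[O:5].CC1(C)[C@@H](Cl)[CH:2]=[CH:8][CH:6]=[CH:7]1`. On the left, C2 carries the ring oxygen O5 and stands next to the carbon that bears the chlorine. C7 carries the carbonyl carbon C3 and stands next to the carbon with the two methyl groups. C8 and C6, joined by a double bond, link C2 and C7 on a further side. Two bonds break, C7-C3 and C2-O5. On the right, C7-C6 and C8-C2 have each risen to a double bond, C6-C8 has dropped to a single bond, and O5-C3 has risen to a double bond in the small molecule that leaves.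

The step drawn here, read from left to right, is a retro-Diels-Alder loss of carbon dioxide from the bicyclic adduct of a 2-pyrone and an alkene.

So how high is the saddle point between these two ends? Does that height stay one number when the kind of energy changes, and when the starting point of the count moves?

Let us fix the convention: the level is ωB97M-V/def2-TZVP//B3LYP-D3(BJ)/def2-SVP in the gas phase and the energies are given in electronic energy, unless something else is named; a barrier is counted from the reactant at its lowest located minimum. On that footing the step has a 39.3 kcal/mol barrier in electronic energy above the reactant at its lowest located minimum at ωB97M-V/def2-TZVP//B3LYP-D3(BJ)/def2-SVP in the gas phase.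

Now walk through the kinds of energy. The next kind brings a 36.8 kcal/mol barrier in electronic energy with zero-point energy above the reactant at its lowest located minimum at ωB97M-V/def2-TZVP//B3LYP-D3(BJ)/def2-SVP in the gas phase.

The enthalpy of activation is the difference in enthalpy between the saddle point and the reactant, thermal energy at constant pressure included.

Here the step has a 37.2 kcal/mol barrier in enthalpy above the reactant at its lowest located minimum at ωB97M-V/def2-TZVP//B3LYP-D3(BJ)/def2-SVP in the gas phase.

Free energy comes next, with a 36.3 kcal/mol barrier in free energy (harmonic, 1 atm) above the reactant at its lowest located minimum at ωB97M-V/def2-TZVP//B3LYP-D3(BJ)/def2-SVP in the gas phase. Taken as a correction on its own, going from electronic energy to free energy (harmonic, 1 atm) at B3LYP-D3(BJ)/def2-SVP in the gas phase lowers the barrier, counted from the reactant at its lowest located minimum, by 3.0 kcal/mol.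

The treatment of the low modes is the next choice, and it gives a 36.4 kcal/mol barrier in free energy (low modes after Grimme, 1 atm) above the reactant at its lowest located minimum at ωB97M-V/def2-TZVP//B3LYP-D3(BJ)/def2-SVP in the gas phase.

Then comes the standard state. With the harmonic treatment, the step shows a 36.3 kcal/mol barrier in free energy (harmonic, 1 M) above the reactant at its lowest located minimum at ωB97M-V/def2-TZVP//B3LYP-D3(BJ)/def2-SVP in the gas phase. With the low modes treated as before, it shows a 36.4 kcal/mol barrier in free energy (low modes after Grimme, 1 M) above the reactant at its lowest located minimum at ωB97M-V/def2-TZVP//B3LYP-D3(BJ)/def2-SVP in the gas phase.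

What about the zero of the count? This step starts from one molecule, so there is no complex of two partners to count from. The minimum at the reactant end of the path is a starting point of its own, and from there the step has a 39.3 kcal/mol barrier in electronic energy above the minimum at the reactant end of the path at ωB97M-V/def2-TZVP//B3LYP-D3(BJ)/def2-SVP in the gas phase.

Where does the step lead? The calculation finds a reaction energy of -9.1 kcal/mol in electronic energy between the minima at the two ends of the path at B3LYP-D3(BJ)/def2-SVP in the gas phase. It also finds a reaction energy of -5.9 kcal/mol in electronic energy between the minima at the two ends of the path at ωB97M-V/def2-TZVP//B3LYP-D3(BJ)/def2-SVP in the gas phase.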